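Let us begin with what the forecaster could see: the structures, the bonds that change, the level and the medium. It could see no number of the calculation, so we keep every number off the board for now. We write the reaction up first: `COC(=O)[C:4](S(C)(=O)=O)=[N+:3]=[N-:7].c1coc([C:9]#[CH:8])c1>>COC(=O)[C@@:4]1(S(C)(=O)=O)[N:3]=[N:7][CH:8]=[C:9]1c1ccco1`.

As drawn, from left to right, this step is a 1,3-dipolar cycloaddition of a diazo compound to an alkyne.

Partner A is `COC(=O)[C:4](=[N+:3]=[N-:7])S(C)(=O)=O`, which bears N3, C4 and N7, and partner B is `[CH:8]#[C:9]c1ccco1`, which bears C8 and C9. In partner A, C4 bears the ester group and the methylsulfonyl group and stands at one end of the diazo group, with N3 in the middle and N7 at the other end. In partner B, C9 bears the furan ring and C8 is the terminal alkyne carbon with its hydrogen. We draw C4-C9 and N7-C8 as the two bonds that form, and C4-N3 drops to a single bond while C9-C8 drops from a triple to a double bond. The product has a five-membered ring of C4, N3, N7, C8 and C9.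

The forecaster reasoned that the ester group and the methylsulfonyl group would make the dipole electron-poor and its carbon end electrophilic, though the second point is probably mistaken, as such diazo compounds are usually electrophilic at the terminal nitrogen. It thought that the furan ring on C9 would act as an electron-rich donor on the triple bond. It pictured the supposedly electrophilic carbon meeting C9 and the nitrogen end meeting C8, mistaking that nitrogen for the nucleophilic end, which in a diazo compound is the carbon. From this the forecaster expected C4-C9 to be the shorter of the two forming bonds at the transition state and N7-C8 the longer. It argued that a doubly stabilized diazo compound would be a sluggish dipole, and that the donor on the alkyne would compensate. It guessed its barrier from that balance. The forecaster reasoned that new sigma bonds would replace pi bonds and release much energy, so that the transition state should lie early.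

Now we turn to the calculation, and to the forming bonds one at a time. The optimised structure has C4-C9 measuring 2.36 Å at the transition state. The forecast of 2.25 Å for C4-C9 is 0.11 Å shorter than the calculated value and counts as a hit. The other forming bond comes in with N7-C8 measuring 2.07 Å. For that bond, the forecast of 2.45 Å for N7-C8 is 0.38 Å longer than the calculated value. The guess that C4-C9 would be the shorter of the two forming bonds does not hold. For scale, the path ends with C4-C9 measuring 1.49 Å at the product end of the path and N7-C8 measuring 1.40 Å.

Bond orders give us a second measure, and here the charges are IAO charges and the bond orders are of Wiberg's kind, in the IAO basis, at B3LYP-D3(BJ)/def2-SVP. The new bonds carry a bond order of 0.26 for C4-C9 at the transition state and a bond order of 0.37 for N7-C8. The other three bonds on the board carry a bond order of 1.24 for C4-N3, a bond order of 2.40 for C9-C8 and a bond order of 2.25 for N3-N7. C4-C9 has covered 26% of the way to its product bond order, and N7-C8 has covered 31% of the way to its product bond order. On average the two forming bonds stand at 29% of their change in bond order, with a synchronicity of 0.90 at the transition state. The path has a single stage. On where the saddle point lies along the path, the blind forecast that the transition state would be early holds: the saddle point is early.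

Across the two partners we find a net charge of -0.02 e on partner A at the transition state and a net charge of 0.02 e on partner B at the transition state.

Energies come next, and barriers are counted from the separated molecules; unless something else is named they are given in electronic energy, in the gas phase, at ωB97M-V/def2-TZVP//B3LYP-D3(BJ)/def2-SVP. On the frontier orbitals of the two partners, the gap from the HOMO of partner A to the LUMO of partner B at B3LYP-D3(BJ)/def2-SVP, 6.6 eV, is larger than the gap from the HOMO of partner B to the LUMO of partner A at B3LYP-D3(BJ)/def2-SVP, 3.5 eV. The step as a whole shows a reaction energy in electronic energy between the separate, relaxed molecules of the two sides at ωB97M-V/def2-TZVP//B3LYP-D3(BJ)/def2-SVP in the gas phase that comes to -50.9 kcal/mol.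

Now we take the saddle point apart into its two partners. The electronic distortion energy of partner A at B3LYP-D3(BJ)/def2-SVP in the gas phase, 23.7 kcal/mol, is larger than that of partner B, 10.7 kcal/mol. The 23.7 kcal/mol of electronic energy to distort partner A, the 10.7 kcal/mol of electronic energy to distort partner B and the electronic interaction energy of -21.2 kcal/mol between them add up to the barrier of 13.2 kcal/mol in electronic energy above the separated molecules at B3LYP-D3(BJ)/def2-SVP in the gas phase.

We close with the figure we came for, where the climb comes out as a barrier of 20.9 kcal/mol in electronic energy above the separated molecules at ωB97M-V/def2-TZVP//B3LYP-D3(BJ)/def2-SVP in the gas phase. The blind forecast of 16.5 kcal/mol for the barrier in electronic energy above the separated molecules at ωB97M-V/def2-TZVP//B3LYP-D3(BJ)/def2-SVP in the gas phase lies 4.4 kcal/mol under the calculated value.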